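`[c:6]1([CH3:4])[c:8]([cH:3]ccc1)-[c:5]1[cH:11]c(n[n:1]1[C@H:7]1[CH2:12]Cc2c1ccc(C(=O)NCCC(=O)O)c2)-c1cc(cc(c1)Cl)Cl`

This molecule is built from an indane, a benzene ring fused to a five-membered carbon ring, and its C7 joins N1 of a pyrazole. The pyrazole holds a dichlorophenyl ring on one carbon and, through C5, a methyl-bearing benzene ring, while the benzene ring of the indane carries an amide chain ending in a carboxylic acid. Here is the whole molecule:

`[c:6]1([CH3:4])[c:8]([cH:3]ccc1)-[c:5]1[cH:11]c(n[n:1]1[C@H:7]1[CH2:12]Cc2c1ccc(C(=O)NCCC(=O)O)c2)-c1cc(cc(c1)Cl)Cl`

The moving part is the single bond C8-C5, about which the methyl-bearing ring turns against the pyrazole. Start and end carry the same drawing, with no bond made or broken. The step is a rotation around the bond linking two aromatic rings, by way of the flat form. Of the four atoms beside the axis, C3 bears a hydrogen, C6 bears a methyl group, C11 bears a hydrogen and N1 bears a branched alkyl carbon. The origin of both geometries and energies is the neural network potential OrbMol v2.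

The forecaster read the start as far from coplanar, with the methyl on C6 and the indanyl group on N1 both resisting flatness and too little conjugation between the rings to offset them. The benzene ring was therefore placed roughly edge-on, yet short of perpendicular, since a little conjugation survived and the five-membered ring splayed its substituents outward. In the flat form the forecaster saw two clashes at once, the methyl on C6 pressing against the hydrogen on C11 and the hydrogen on C3 pressing against C7 and its hydrogen H7. This was judged the better of the two flat passages, as the methyl avoided the indanyl group, though it remained a doubly hindered transit. The wide exterior angles of the pyrazole were thought to ease both contacts, and the indanyl group was pictured turning to lay H7 near the pyrazole plane, pointing at the incoming hydrogen on C3. Splaying of bond angles at C5 and C8 and some ring puckering were counted on for further relief, while the dichlorophenyl ring and the amide chain were taken as spectators. The barrier was put at a moderate height.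

The potential imitates ωB97M-V/def2-TZVPD. At the saddle point C6 faces C11 and C3 faces N1. The twist of one ring against the other moves from about 65° through 2° in the transition state to about 70°. On the twist at the start the forecaster named 68°, which is about 3° too wide. Where C6 passes C11, the nearest approach is H4···H11 at 2.02 Å, and where C3 passes N1, H3···H7 closes to 1.80 Å at the transition state. C8-C5 moves from 1.48 Å before the turn to 1.49 Å at the transition state and to 1.48 Å after the turn. A turn about N1-C7 comes with the motion, and the torsion C5-N1-C7-C12 measures 74° at the saddle point. Gas-phase electronic energy is meant, counted from the first minimum, unless noted. The path tops out at a saddle point 11.0 kcal/mol above the start in electronic energy. The path was traced from a single starting conformer. The guess for the barrier in electronic energy, 9.0 kcal/mol, turned out 2.0 kcal/mol too low. The free energy profile carries a free energy barrier of 12.8 kcal/mol at 298 K (low modes treated after Grimme). The end lies at 0.5 kcal/mol in electronic energy against the start, which counts as level. In free energy at 298 K the end lies at 0.0 kcal/mol against the start. Only this passage was computed, not the one that brings C6 past N1.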